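`NC(N)[C:4]12[O:1]C[CH:2]1[O:7]2`

What happens to C2-O1, C2-O7, C4-O1 and C4-O7 in the step `NC(N)[C:4]12[O:1]C[CH:2]1[O:7]2>>NC(N)[C:4](=[O:7])[CH:2]1C[O:1]1`, and how high is its barrier?

Sorted by what happens to the bonds, this step stands with steps that start from one molecule, from two public data sets, recomputed at one level, in which likewise a carbon-oxygen bond forms, two carbon-oxygen bonds break and a carbon-oxygen single bond becomes a double bond. The sorting looks at the changing bonds and at which of them share an atom, at nothing beyond in the molecule; the members hold up to 10 non-hydrogen atoms.

C2-O1 forms, C2-O7 breaks, C4-O1 breaks, and C4-O7 rises to a double bond. The reactant is a bicycle of five ring atoms, in which two rings share the carbons C2 and C4. Its four-membered ring runs from C4 through O1 and a methylene carbon to C2, and its three-membered ring consists of C2, O7 and C4. C4 is bonded to both ring oxygens, O1 and O7, and carries no hydrogen. Its remaining substituent lies outside the rings: a diaminomethyl group, whose carbon bears two amino groups and one hydrogen. C2 is bonded to one ring oxygen, O7, and bears one hydrogen besides the methylene carbon. New in the product is a three-membered ring of O1, C2 and the methylene carbon, with O1 now linking C2 to that carbon. Also new is a ketone group at C4, whose oxygen is O7, now bonded to C4 alone. At the saddle point the reacting atoms C2, O1, C4 and O7 form a ring of four atoms.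

The two barriers are taken from the minimum at the reactant end of the path; one level serves throughout, B3LYP-D3(BJ)/def2-SVP in the gas phase, for geometries and harmonic frequencies too; in this class one molecule passes through the saddle point. The energy that vibrations keep at absolute zero, the zero-point energy, differs between starting point and saddle point: that difference is added to the electronic barrier. With zero-point energy the barrier of this step reads 41.5 kcal/mol, in electronic energy 44.2 kcal/mol: they differ by the correction, -2.7 kcal/mol. Over 110 counted steps of the class: a median correction of -2.7 kcal/mol, -3.4 kcal/mol to -1.6 kcal/mol for four in five; this step's correction lies inside that range. For a further step of the class: its electronic barrier less 2.7 kcal/mol, margin 1.1 kcal/mol: enough in at least four of five counted steps. Applied here the rule yields 41.5 kcal/mol, the calculation 41.5 kcal/mol; that leaves 0.0 kcal/mol, which is inside the margin.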